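Two bonds have to be made in `Clc1ccccc1[C:7]([CH:10]=[C:8]=[O:9])=[O:6].CO[C:3]#[CH:5]>>CO[c:3]1[o:6][c:7](-c2ccccc2Cl)[cH:10][c:8](=[O:9])[cH:5]1`: O6-C3 and C8-C5. O6 is the carbonyl oxygen on C7, the carbon that carries the chloroaryl group, and C8 is the ketene carbon that bears O9. C3 is the alkyne carbon with the methoxy group, and C5 is the alkyne carbon with the hydrogen. No link between two atoms is lost outright, but four bonds change as drawn: O6-C7 drops to a single bond, C10-C8 drops to a single bond, C7-C10 rises to a double bond, and C3-C5 drops to a double bond. C3-C5, a triple bond in `[CH:5]#[C:3]OC`, is a ring bond in `CO[c:3]1[cH:5][c:8](=[O:9])[cH:10][c:7](-c2ccccc2Cl)[o:6]1`. The ring of that product has six atoms: C3, O6, C7, C10, C8 and C5. O9 remains outside the ring, attached to C8.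

The step drawn here, read from left to right, is a [4+2] cycloaddition of an alpha-oxoketene with an alkyne to a 4H-pyran-4-one.

The saddle point and the minima on both sides were optimised at B3LYP-D3(BJ)/def2-SVP in the gas phase, and each other level enters as a single point on those structures. How high is the barrier at the geometry's own level? What do the two other levels give for the same saddle point? What is the energy of the whole step at each level? By how much, and in which direction, does each single-point barrier differ from the barrier at the geometry's own level?

What follows is electronic energy at B3LYP-D3(BJ)/def2-SVP in the gas phase wherever nothing else is named, with each barrier counted from the separated molecules. For the step from the two reactants to the saddle point, the calculation finds a barrier in electronic energy above the separated molecules at B3LYP-D3(BJ)/def2-SVP in the gas phase that comes to 2.8 kcal/mol. A single point on the same structures yields a barrier in electronic energy above the separated molecules at M06-2X/6-31G(d)//B3LYP-D3(BJ)/def2-SVP in the gas phase that comes to 6.3 kcal/mol. The remaining single point returns a barrier in electronic energy above the separated molecules at ωB97X-D/6-311+G(d,p)//B3LYP-D3(BJ)/def2-SVP in the gas phase that comes to 9.0 kcal/mol.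

Now the whole step, from the two reactants to the pyranone product. The optimised minima have a reaction energy of -75.5 kcal/mol in electronic energy between the separate, relaxed molecules of the two sides at B3LYP-D3(BJ)/def2-SVP in the gas phase. The first single-point level assigns the step a reaction energy of -77.3 kcal/mol in electronic energy between the separate, relaxed molecules of the two sides at M06-2X/6-31G(d)//B3LYP-D3(BJ)/def2-SVP in the gas phase. The remaining level assigns it a reaction energy of -70.2 kcal/mol in electronic energy between the separate, relaxed molecules of the two sides at ωB97X-D/6-311+G(d,p)//B3LYP-D3(BJ)/def2-SVP in the gas phase.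

Each single-point barrier can now be referred to the geometry's own level, in the same sequence of levels. For the first of them, going from B3LYP-D3(BJ)/def2-SVP to M06-2X/6-31G(d)//B3LYP-D3(BJ)/def2-SVP, in electronic energy in the gas phase, raises the barrier, counted from the separated molecules, by 3.5 kcal/mol. For the remaining one, going from B3LYP-D3(BJ)/def2-SVP to ωB97X-D/6-311+G(d,p)//B3LYP-D3(BJ)/def2-SVP, in electronic energy in the gas phase, raises the barrier, counted from the separated molecules, by 6.2 kcal/mol.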